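Which carbon of the triple bond in `C[C:1]#[C:7]c1ccccc1F` ends up joined to which end of `C[C:9]#[N+:2][CH2-:4]`? The alkyne carries a methyl group on C1 and, on C7, a phenyl ring with fluorine on the ring carbon next to the point of attachment. In the other molecule a methyl-bearing carbon, C9, is joined to N2, and N2 is joined to the methylene carbon C4. N2 bears the formal positive charge and C4 the formal negative charge. The chain C9, N2, C4 has two ends, and each path makes two new carbon-carbon bonds, one at C9 and one at C4.

Two pairings are open. Path 1 is drawn as `C[C:9]#[N+:2][CH2-:4].C[C:1]#[C:7]c1ccccc1F>>C[C:9]1=[N:2][CH2:4][C:7](c2ccccc2F)=[C:1]1C`: C9-C1 and C4-C7 form, and the product is `CC1=NCC(c2ccccc2F)=C1C`, with the fluorophenyl ring on the carbon attached to the methylene carbon. Path 2 is drawn as `C[C:9]#[N+:2][CH2-:4].C[C:1]#[C:7]c1ccccc1F>>C[C:9]1=[N:2][CH2:4][C:1](C)=[C:7]1c1ccccc1F`: C9-C7 and C4-C1 form, and the product is `C[C:9]1=[N:2][CH2:4][C:1](C)=[C:7]1c1ccccc1F`, with the methyl group in that place and the fluorophenyl ring on the carbon next to C9. Each product is a five-membered ring containing one nitrogen. In both, C1-C7 is drawn as a double bond, where the alkyne has a triple bond, and N2-C9 likewise goes from a triple to a double bond.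

Several questions stand open. How far has each path come at its transition state? What barrier does each path show, and does the gap between them allow a winner to be named? Do the charges on C9 and C4 differ between the two saddle points?

For the saddle points, bond orders are Wiberg bond orders in the IAO basis and charges are IAO charges, at B3LYP-D3(BJ)/def2-SVP. On the position along the reaction path, the transition state is early in both paths. Set side by side, the two paths are about the same in the mean share of their change in bond order that the two forming bonds have made and the synchronicity, all at the transition state.

The barriers come next. Throughout, the level is ωB97M-V/def2-TZVP//B3LYP-D3(BJ)/def2-SVP in the gas phase and the energies are given in electronic energy, unless something else is named; a barrier is counted from the separated molecules. In the calculation, the barrier in electronic energy above the separated molecules at ωB97M-V/def2-TZVP//B3LYP-D3(BJ)/def2-SVP in the gas phase on path 2, 8.4 kcal/mol, and that on path 1, 8.9 kcal/mol, are about the same. Put as a gap, the barrier in electronic energy above the separated molecules at ωB97M-V/def2-TZVP//B3LYP-D3(BJ)/def2-SVP in the gas phase of path 1 and that of path 2 lie 0.5 kcal/mol apart, which counts as about the same. On the choice between the two pairings, path 2 and path 1 lie too close to name a winner.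

The charges remain. C9 meets C7 on path 2 and C1 on path 1. At this end of the chain, the charge on C9 at the transition state of path 2, 0.08 e, is more positive than that at the transition state of path 1, 0.05 e. At the methylene end, the charge on C4 at the transition state of path 1, -0.24 e, is more positive than that at the transition state of path 2, -0.27 e. The alkyne carbons have their own values: C7 and C1 carry a charge of -0.09 e on C7 at the transition state of path 2 and a charge of -0.05 e on C1. In the rival saddle point they carry a charge of -0.10 e on C7 at the transition state of path 1 and a charge of -0.04 e on C1.

C1 brings the methyl group to the new ring and C7 brings the fluorophenyl ring, and the two substituents trade places between the products. For these two rings, the reaction energy in electronic energy between the separate, relaxed molecules of the two sides at ωB97M-V/def2-TZVP//B3LYP-D3(BJ)/def2-SVP in the gas phase on path 2, -95.9 kcal/mol, and that on path 1, -95.4 kcal/mol, are about the same. The barrier question can be put once more at the level of the geometries: the barrier in electronic energy above the separated molecules at B3LYP-D3(BJ)/def2-SVP in the gas phase on path 2, 5.2 kcal/mol, and that on path 1, 5.5 kcal/mol, are about the same.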